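What happens to this sulfur ring when it opens, and how high is the barrier?

Start at the reacting atoms of `CC(C)[C:5]1=[CH:1][CH:3]=[CH:4][CH2:8][S:6]1>>CC(C)[C:5](/[CH:1]=[CH:3]\[CH:4]=[CH2:8])=[S:6]`. The reactant is a six-membered ring of S6, C5, C1, C3, C4 and C8, with double bonds C5-C1 and C3-C4. C8 is a methylene carbon between S6 and C4, and S6 carries no substituent of its own. C5, the other neighbour of S6, bears the isopropyl group. The step drawn here, read from left to right, is a six-electron ring opening of a 2H-thiopyran, in which the bond from sulfur to the saturated ring carbon breaks, to an open-chain thiocarbonyl compound with a cis middle double bond.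

S6-C8 breaks. S6-C5 rises to a double bond, and C8-C4 rises to a double bond. C3-C1 rises to a double bond, while C4-C3 drops to a single bond and C1-C5 drops to a single bond. C5 is now the thiocarbonyl carbon, and C8 is the methylene end of the chain.

Electronic energies in the gas phase, barriers from the reactant at its lowest located minimum; both levels on geometries from B3LYP-D3(BJ)/def2-SVP. From B3LYP-D3(BJ)/def2-SVP to B3LYP-D3(BJ)/def2-TZVP this step's barrier goes from 26.4 kcal/mol to 26.6 kcal/mol: by +0.2 kcal/mol. The median move among 290 steps of its class computed alike is +0.3 kcal/mol; between +0.1 kcal/mol and +0.7 kcal/mol fall eight of ten moves: this step lies inside that span. In the median the class hardly moves, by +0.3 kcal/mol: what matters is the allowance; on a next step computed alike the B3LYP-D3(BJ)/def2-SVP barrier and the class's median together estimate the barrier that B3LYP-D3(BJ)/def2-TZVP would give, allowance 0.4 kcal/mol: it held in eight of ten or more of these steps. Before anything is added, this step's two barriers stand 0.2 kcal/mol apart; after the median is added the sum, 26.7 kcal/mol, stands 0.1 kcal/mol away, within the allowance. This step is one of the 290 steps counted. This step's barrier is better taken from ωB97M-V/def2-TZVP, which on the same geometries gives 33.8 kcal/mol.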